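In `C[SiH:7](C)[C:4](c1ccc(F)cc1)=[O:9]>>C[SiH:7](C)[O:9][C:4]c1ccc(F)cc1` two bonds have to change as drawn: Si7-O9 forms and Si7-C4 breaks. C4-O9 drops to a single bond. Si7 keeps its two methyl groups and its hydrogen, and C4 keeps its bond to the ring that bears fluorine. In the product O9 stands between Si7 and C4, and C4 has only two neighbours.

As drawn, from left to right, this step is a 1,2-shift of silicon from carbon to oxygen in an acylsilane.

The saddle point and the minima on both sides were optimised at B3LYP-D3(BJ)/def2-SVP, and every other level below is a single point on those structures. Three questions are open. How high is the barrier to this shift? What reaction energy lies between the two ends? How far do these two numbers differ from level to level?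

The setting, unless another is named: electronic energy, B3LYP-D3(BJ)/def2-SVP, the gas phase, with a barrier measured from the reactant at its lowest located minimum. The step has a barrier that comes to 35.8 kcal/mol in electronic energy above the reactant at its lowest located minimum at B3LYP-D3(BJ)/def2-SVP in the gas phase. Between its two ends stands a reaction energy that comes to 30.2 kcal/mol in electronic energy between the reactant and the product, each at its lowest located minimum at B3LYP-D3(BJ)/def2-SVP in the gas phase.

The first single point keeps the basis set and omits the dispersion term: B3LYP/def2-SVP. The step there has a barrier that comes to 34.4 kcal/mol in electronic energy above the reactant at its lowest located minimum at B3LYP/def2-SVP//B3LYP-D3(BJ)/def2-SVP in the gas phase. For the two ends the calculation gives a reaction energy that comes to 28.2 kcal/mol in electronic energy between the reactant and the product, each at its lowest located minimum at B3LYP/def2-SVP//B3LYP-D3(BJ)/def2-SVP in the gas phase. At B3LYP-D3(BJ)/def2-SVP, in electronic energy, the D3(BJ) dispersion term raises the barrier, counted from the reactant at its lowest located minimum, by 1.4 kcal/mol.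

Next comes B3LYP-D3(BJ)/6-31G(d), where the basis set alone differs from that of the optimisation. This single point yields a barrier that comes to 33.6 kcal/mol in electronic energy above the reactant at its lowest located minimum at B3LYP-D3(BJ)/6-31G(d)//B3LYP-D3(BJ)/def2-SVP in the gas phase. The two ends are separated by a reaction energy that comes to 29.8 kcal/mol in electronic energy between the reactant and the product, each at its lowest located minimum at B3LYP-D3(BJ)/6-31G(d)//B3LYP-D3(BJ)/def2-SVP in the gas phase. Going from B3LYP-D3(BJ)/def2-SVP to B3LYP-D3(BJ)/6-31G(d)//B3LYP-D3(BJ)/def2-SVP, in electronic energy in the gas phase, lowers the barrier, counted from the reactant at its lowest located minimum, by 2.2 kcal/mol.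

A change of functional on that basis set is the next step through the list of names. The shift of silicon now shows a barrier that comes to 31.0 kcal/mol in electronic energy above the reactant at its lowest located minimum at M06-2X/6-31G(d)//B3LYP-D3(BJ)/def2-SVP in the gas phase. Its two ends have a reaction energy that comes to 26.4 kcal/mol in electronic energy between the reactant and the product, each at its lowest located minimum at M06-2X/6-31G(d)//B3LYP-D3(BJ)/def2-SVP in the gas phase. Going from B3LYP-D3(BJ)/def2-SVP to M06-2X/6-31G(d)//B3LYP-D3(BJ)/def2-SVP, in electronic energy in the gas phase, lowers the barrier, counted from the reactant at its lowest located minimum, by 4.8 kcal/mol.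

The basis set changes once more in M06-2X/def2-TZVP. Here the saddle point stands at a barrier that comes to 28.7 kcal/mol in electronic energy above the reactant at its lowest located minimum at M06-2X/def2-TZVP//B3LYP-D3(BJ)/def2-SVP in the gas phase. The product and the reactant have a reaction energy that comes to 22.7 kcal/mol in electronic energy between the reactant and the product, each at its lowest located minimum at M06-2X/def2-TZVP//B3LYP-D3(BJ)/def2-SVP in the gas phase. Going from B3LYP-D3(BJ)/def2-SVP to M06-2X/def2-TZVP//B3LYP-D3(BJ)/def2-SVP, in electronic energy in the gas phase, lowers the barrier, counted from the reactant at its lowest located minimum, by 7.1 kcal/mol.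

One further functional on that basis set remains, in ωB97X-D/def2-TZVP. The step there has a barrier that comes to 31.5 kcal/mol in electronic energy above the reactant at its lowest located minimum at ωB97X-D/def2-TZVP//B3LYP-D3(BJ)/def2-SVP in the gas phase. Its two ends show a reaction energy that comes to 26.8 kcal/mol in electronic energy between the reactant and the product, each at its lowest located minimum at ωB97X-D/def2-TZVP//B3LYP-D3(BJ)/def2-SVP in the gas phase. Going from B3LYP-D3(BJ)/def2-SVP to ωB97X-D/def2-TZVP//B3LYP-D3(BJ)/def2-SVP, in electronic energy in the gas phase, lowers the barrier, counted from the reactant at its lowest located minimum, by 4.3 kcal/mol.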